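Which bonds have to go when this ring ketone gives up carbon monoxide, and what stands on each side of the step?

Two bonds have to break in `COc1ccc([C:5]2=[CH:7][C@H:2](C)[C:9](=[O:3])[CH2:1]2)cc1>>COc1ccc([C:5](/[CH:7]=[CH:2]/C)=[CH2:1])cc1.[C-:9]#[O+:3]`: C2-C9 and C1-C9. No new bond joins two atoms that were unbonded in the reactant. As drawn, from left to right, this step is a cheletropic loss of carbon monoxide from a cyclic ketone to a diene.

Take the reactant. It is a five-membered ring made of C5, C7, C2, C9 and C1. C9 is the carbonyl carbon, double-bonded to O3 and flanked by C2 and C1, and a double bond joins C5 and C7. C5 carries a benzene ring with a methoxy group in the para position. C7 carries one hydrogen. C2 carries one hydrogen and a methyl group and is a stereocentre as drawn. C1 is a methylene group.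

Two molecules stand on the product side. One is carbon monoxide, `[C-:9]#[O+:3]`, which holds C9 and O3; C9-O3 rises to a triple bond, with a formal negative charge on C9 and a formal positive charge on O3. The other is the open-chain diene `[CH2:1]=[C:5](/[CH:7]=[CH:2]/C)c1ccc(OC)cc1`, in which C1, C5, C7 and C2 form a row of four carbons. C7-C5 drops to a single bond. C5-C1 rises to a double bond, and C1 is now a methylene end. C2-C7 rises to a double bond, drawn with C5 and the methyl group on opposite sides, and C2 is no longer a stereocentre.

One set of geometries, optimised at B3LYP-D3(BJ)/def2-SVP, serves both levels; the energies are electronic, in the gas phase; by reaction energy is meant the difference between the separate, relaxed molecules of the two sides. For this step the calculation gives a reaction energy of 24.1 kcal/mol at M06-2X/def2-TZVP and of 25.3 kcal/mol at ωB97M-V/def2-TZVP: a shift of +1.2 kcal/mol. In this class, with 454 steps counted, the same change of level shifts the reaction energy by +1.8 kcal/mol in the median, by +1.0 kcal/mol to +2.6 kcal/mol in eight of ten; this step, one of those counted, lies inside that span. For a further step of this class, the estimate of the reaction energy at ωB97M-V/def2-TZVP is the value at M06-2X/def2-TZVP plus 1.8 kcal/mol, give or take 0.8 kcal/mol, as far as that span reaches from the median; the margin is on the shift between the two levels alone, not on how accurate either level is. For this step the rule yields 24.1 kcal/mol plus 1.8 kcal/mol, that is 25.9 kcal/mol; the calculation at ωB97M-V/def2-TZVP has 25.3 kcal/mol, a gap of 0.6 kcal/mol, inside the margin.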